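Student: Which bonds change when this selenoxide rearranges, and what margin do I keep on a further step of its kind?

Tutor: Take the drawing and read the groups at its reacting atoms: `C[Se@@:8](=[O:5])[CH2:7]/[CH:6]=[CH:2]/c1ccccc1Cl>>C[Se:8][O:5][C@H:2](c1ccccc1Cl)[CH:6]=[CH2:7]`. The step drawn here, read from left to right, is a [2,3]-sigmatropic rearrangement of an allylic sulfoxide or selenoxide (the Mislow-Evans type).

On the left stands the selenoxide. Se8 carries a methyl group, the oxygen O5 by a double bond, and the methylene carbon C7, and it is a stereocentre as drawn. C7 is bonded to C6, and C6 is joined to C2 by a trans double bond. C2 bears one hydrogen and a phenyl ring with a chlorine in the ortho position.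

On the right stands the methyl selenenate ester of an allylic alcohol. C2 is a stereocentre on this side, with four different partners: hydrogen, the ortho-chlorophenyl ring, O5 and C6. The drawing marks no stereochemistry at Se8 here, and C7 is a terminal methylene.

C2-O5 is the new bond, and C7-Se8 is gone. Se8-O5 drops to a single bond, C6-C7 rises to a double bond, and C2-C6 drops to a single bond.

One set of geometries, optimised at B3LYP-D3(BJ)/def2-SVP, serves both levels; by reaction energy is meant the difference between the reactant and the product, each at its lowest located minimum; electronic energies in the gas phase are used throughout. This step's reaction energy reads -15.9 kcal/mol at B3LYP-D3(BJ)/def2-SVP and -13.1 kcal/mol at ωB97M-V/def2-TZVP: the reaction energy shifts by +2.8 kcal/mol. Within the class, over 139 counted steps, the median shift is +8.8 kcal/mol and eight of ten fall between +2.1 kcal/mol and +10.7 kcal/mol; this step, one of those counted, lies inside that span. On a further step of the class, the estimate of the reaction energy at ωB97M-V/def2-TZVP is the value at B3LYP-D3(BJ)/def2-SVP plus 8.8 kcal/mol; 6.7 kcal/mol is the margin (how far that span reaches from its median); the margin is on the shift between the two levels alone, not on how accurate either level is. Worked on this step, -15.9 kcal/mol plus 8.8 kcal/mol makes -7.1 kcal/mol; the calculation at ωB97M-V/def2-TZVP has -13.1 kcal/mol, 6.0 kcal/mol away, inside the margin.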